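The groups at the reacting atoms can be read straight off the drawing: `Fc1cc(F)cc([C:2]#[CH:5])c1.C[S:4][OH:7]>>C[S@:4]([C:2](c1cc(F)cc(F)c1)=[CH2:5])=[O:7]`.

The step drawn here, read from left to right, is a syn addition of a sulfenic acid to an alkyne over five centres, giving the vinyl sulfoxide.

In the alkyne, C2 carries the aryl ring and C5, at the end of the chain, bears one hydrogen. The ring has two fluorine atoms, each meta to the ring carbon that holds C2. In the sulfenic acid, S4 bears a methyl group and O7, and O7 bears H7. Two bonds form in this step and one breaks. H7 leaves O7 and passes to C5: the O7-H7 bond breaks and the C5-H7 bond forms. The C2-S4 bond forms at the carbon that holds the aryl ring. C5-C2, a triple bond in the alkyne, stands as a double bond in the product. C5 is now a methylene end, with the former H7 beside its original hydrogen. S4 now has three partners, namely the methyl group, C2 and O7, with O7 drawn double to it, and the product is drawn with a defined configuration at S4.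

The geometries are those optimised in the gas phase, and a solvent model enters by single-point energies on them; a barrier is counted from the separated molecules; the level is B3LYP-D3(BJ)/def2-SVP throughout, and the kind of energy is electronic. This step's barrier is 6.2 kcal/mol in the gas phase and 9.2 kcal/mol in a conductor-like polarizable continuum model of acetonitrile; the shift with the change of medium is +3.0 kcal/mol. Among the steps counted for the class, 338 in all, this change of medium moves the barrier by +3.0 kcal/mol in the median; +2.3 kcal/mol to +3.7 kcal/mol covers eight of ten steps; this step is one of the counted; it lies within that span. When a further step of the class is taken up, the estimate of the barrier in the conductor-like model of acetonitrile is the value in the gas phase plus 3.0 kcal/mol; that estimate has a margin of 0.7 kcal/mol (so far does the span reach from its median); no error of a continuum model is in that margin, only the spread of the shift. Put to this step, the rule gives 6.2 kcal/mol plus 3.0 kcal/mol, or 9.2 kcal/mol: to the tenth the barrier computed in the conductor-like model of acetonitrile; without the 3.0 kcal/mol of the rule the gap is 3.0 kcal/mol.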